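What the forecaster could see was the drawn reaction, `C[CH:3](O)[C:9](N)(O)[CH:4]=O>>C/[C:3](O)=[C:9](/N)O.O=[CH2:4]`, the list of the bonds that change, and the method to be used. What it could not see was any number from the calculation. The structures say this much. In the reactant `C[CH:3](O)[C:9](N)(O)[CH:4]=O`, C3 bears a methyl group, a hydroxy group and H3. Its neighbour C9 bears an amino group, a hydroxy group and the formyl carbon C4. On the way to `C/[C:3](O)=[C:9](/N)O` and `O=[CH2:4]`, C3-H3 breaks, C4-H3 forms and C9-C4 breaks. The reacting atoms H3, C3, C9 and C4 close a ring of four atoms at the transition state.

The forecaster reasoned that a ring of this size would leave the orbitals poorly aligned for passing a hydrogen between two carbons. It therefore expected a costly passage. The forecaster argued that the hydroxy, methyl and amino groups would support the developing double bond and would make H3 hydridic. The forecaster thought that C4 would accept such a hydrogen readily, and that the amino group on C9 would help to expel the formyl carbon. These effects were expected to bring the barrier down from what a bare cleavage of this type would cost. For the geometry, the forecaster pictured the hydrogen somewhere about the middle of its transfer. The forecaster assumed that the cleavage of the carbon-carbon bond would trail the hydrogen only slightly, so that this bond should already be stretched considerably. The transition state was expected to be central.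

The geometry comes before the energy. In the optimised reactant the hydrogen is still bound to its original carbon, with C3-H3 measuring 1.11 Å at the reactant end of the path. The saddle point shows C3-H3 measuring 1.65 Å at the transition state and C4-H3 measuring 1.28 Å. On this new contact to the formyl carbon, the forecast of 1.35 Å for C4-H3 came out 0.07 Å too long, which counts as a hit. The bond that holds the formyl group starts with C9-C4 measuring 1.53 Å at the reactant end of the path, and the saddle point has C9-C4 measuring 1.58 Å at the transition state. The forecast of 2.05 Å for C9-C4 came out 0.47 Å too long.

Lengths alone do not say how far a bond has changed, and a second measure is available; the charges are IAO charges and the bond orders are of Wiberg's kind, in the IAO basis, at B3LYP-D3(BJ)/def2-SVP. By that measure, C3-H3 has covered 72% of the way to its product bond order at the transition state, and C4-H3 has covered 66% of the way to its product bond order. For the carbon-carbon bond, C9-C4 has covered 10% of the way to its product bond order. As to the sequence, along the path C4-H3 changes before C9-C4, while the path runs in one stage. The three changes can be pooled into one figure: on average the three forming and breaking bonds stand at 49% of their change in bond order at the transition state. Regarding the place of the saddle point along the path, the blind forecast that the transition state would be central holds: the transition state is central.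

There remains the height of the passage. The convention is as follows: unless something else is named, an energy here is an electronic energy at M06-2X/def2-TZVP on geometries from B3LYP-D3(BJ)/def2-SVP in the gas phase, and a barrier is counted from the minimum at the reactant end of the path. The products lie at a reaction energy of 19.4 kcal/mol in electronic energy between the minima at the two ends of the path at M06-2X/def2-TZVP//B3LYP-D3(BJ)/def2-SVP in the gas phase. The calculation finds a barrier of 51.0 kcal/mol in electronic energy above the minimum at the reactant end of the path at M06-2X/def2-TZVP//B3LYP-D3(BJ)/def2-SVP in the gas phase. Against that figure, the blind forecast of 55.0 kcal/mol for the barrier in electronic energy above the minimum at the reactant end of the path at M06-2X/def2-TZVP//B3LYP-D3(BJ)/def2-SVP in the gas phase came out 4.0 kcal/mol too high.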